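Problem: `C/[C:6]([CH:5]=O)=[C:9](\N)O>>C[CH:6]1[C:5](=O)[C:9]1(N)O`. The aldehyde `C/[C:6]([CH:5]=O)=[C:9](\N)O` closes to the cyclopropanone `C[CH:6]1[C:5](=O)[C:9]1(N)O` in a single step. How high is the barrier, and how long are C6-H5, C9-C5 and C5-H5 at the transition state? For the convention, the level is ωB97M-V/def2-TZVP//B3LYP-D3(BJ)/def2-SVP in the gas phase and the energies are given in electronic energy, unless something else is named; a barrier is counted from the minimum at the reactant end of the path.

Solution. Start with what the drawings show. In the reactant, C5 is the aldehyde carbon and carries H5. C5 is bonded to C6, which bears the methyl group and is drawn with a double bond to C9. C9 holds the amino and the hydroxyl group. In the product, C5, C6 and C9 make up a three-membered ring, C5 still has its carbonyl oxygen, and the former H5 sits on C6. So the bookkeeping is this: C9-C5 forms and closes the ring, C6-H5 forms, C5-H5 breaks, and C9-C6 drops to a single bond. The atoms that take part are C5, C6, C9 and H5, which make a ring of four atoms at the transition state.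

Questions to settle: does it all happen in one go, where on the path does the saddle point lie, how stretched is each bond there, and which change has come further, the ring closure or the hydrogen shift?

On the course of the path, the path runs in one stage, and the saddle point is central. The optimised saddle point has 1.61 Å for C6-H5 and 1.66 Å for C9-C5 and 1.24 Å for C5-H5 at the transition state. For reference, the old bond to hydrogen starts as C5-H5 at 1.12 Å at the reactant end of the path, and the ring bond ends as C9-C5 at 1.49 Å at the product end of the path.

Now the extent of change. Note to self: the charges are IAO charges and the bond orders are of Wiberg's kind, in the IAO basis, at B3LYP-D3(BJ)/def2-SVP. For the ring closure, C9-C5 stands at 73% of its change in bond order at the transition state. For the hydrogen, C5-H5 stands at 41% of its change in bond order, and C6-H5 stands at 30% of its change in bond order. On the sequence, along the path C9-C5 changes before C6-H5, and along the path C5-H5 lags behind C9-C5. The former double bond shows a bond order of 1.03 for C9-C6 at the transition state.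

What does it cost? The calculation gives a barrier of 99.3 kcal/mol in electronic energy above the minimum at the reactant end of the path at ωB97M-V/def2-TZVP//B3LYP-D3(BJ)/def2-SVP in the gas phase.

In short: a barrier of 99.3 kcal/mol in electronic energy above the minimum at the reactant end of the path at ωB97M-V/def2-TZVP//B3LYP-D3(BJ)/def2-SVP in the gas phase; C6-H5 at 1.61 Å and C9-C5 at 1.66 Å and C5-H5 at 1.24 Å at the transition state.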